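`C[C:1]([CH:2]=[CH2:6])=[CH2:7].N#C[C:9]#[CH:8]>>C[C:1]1=[CH:2][CH2:6][C:9](C#N)=[CH:8][CH2:7]1`

`O=S(=O)(c1ccccc1)[C:1]([CH:2]=[CH2:6])=[CH2:7].N#C[C:9]#[CH:8]>>N#C[C:9]1=[CH:8][CH2:7][C:1](S(=O)(=O)c2ccccc2)=[CH:2][CH2:6]1`

Each of the two reactions drawn here, read from left to right, is a Diels-Alder reaction with an alkyne as the dienophile.

One change separates the two drawings: the group on C1. The methyl member carries a methyl group there; the phenylsulfonyl member carries a phenylsulfonyl group, bonded to C1 through sulfur, with a phenyl ring on that sulfur. Everything else is the same atom for atom, so one account covers both. Each diene is a four-carbon chain running C7, C1, C2, C6, with double bonds C1-C7 and C6-C2 and a methylene end at C6 and at C7. The partner in both is a terminal alkyne: C8 bears a hydrogen, C9 a cyano group. Two bonds form, C6-C9 and C7-C8, joining the methylene ends of the diene to the alkyne carbons. No bond breaks outright in the drawings. C1-C7 drops to a single bond, C6-C2 drops to a single bond, C2-C1 rises to a double bond, and the triple bond C9-C8 drops to a double bond. The varied group sits next to a bond-forming atom: C1 takes part in neither new bond, but it is bonded directly to C7, which does. Each product is a six-membered carbon ring with ring double bonds C2-C1 and C9-C8, separated by the methylene carbons C6 and C7. The varied group on C1 and the cyano group on C9 stand opposite each other in that ring.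

Both members' barriers are counted from the separated molecules; all barriers here are electronic energies in the gas phase; each structure is the one optimised at B3LYP-D3(BJ)/def2-SVP, whatever the level of its energy; which barrier is the lower is said only for gaps over 1.0 kcal/mol. The methyl member comes to a barrier of 13.3 kcal/mol at B3LYP-D3(BJ)/def2-SVP, the phenylsulfonyl member to one of 10.3 kcal/mol: the two lie 3.0 kcal/mol apart, and the phenylsulfonyl member has the lower barrier. The barriers at ωB97M-V/def2-TZVP are 19.9 kcal/mol for the methyl member and 16.3 kcal/mol for the phenylsulfonyl member; the phenylsulfonyl member's is the lower by 3.6 kcal/mol. Set against B3LYP-D3(BJ)/def2-SVP, ωB97M-V/def2-TZVP moves the methyl member's barrier by +6.6 kcal/mol and the phenylsulfonyl member's by +6.0 kcal/mol; with its sign, as the phenylsulfonyl member's barrier less the methyl member's, the gap reads -3.0 kcal/mol and then -3.6 kcal/mol: a move of 0.6 kcal/mol. Over 215 counted pairs, made of 239 reactions of this class, the median size of a barrier's move is 5.9 kcal/mol, that of a gap's move 0.5 kcal/mol; 1.0 kcal/mol or less is the move of eight gaps in ten; taken over the 138 pairs whose gap is called at B3LYP-D3(BJ)/def2-SVP: the same order at ωB97M-V/def2-TZVP in 113, the other order in 1, too close to call in 24; this pair is one of those counted. When a further pair of the class is taken up, the gap at ωB97M-V/def2-TZVP is estimated as the gap at B3LYP-D3(BJ)/def2-SVP, plus or minus 1.0 kcal/mol in eight cases of ten; the barriers themselves move at least twice as far: 5.9 kcal/mol in the median against 0.5 kcal/mol; these numbers leave aside how near either level comes to the truth. This pair's gap moves by 0.6 kcal/mol, within the allowance of 1.0 kcal/mol; the phenylsulfonyl member has the lower barrier at B3LYP-D3(BJ)/def2-SVP and at ωB97M-V/def2-TZVP alike: the order holds.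

How often such an estimate holds was counted on some computed cases of the class; for further cases it may hold less often.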